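Which bonds have to be made and broken in the step `C[C:2](=[O:4])[CH:6]=[C:9]=[O:5].COC[C:10](C)=[O:1]>>COC[C@@:10]1(C)[O:4][C:2](C)=[CH:6][C:9](=[O:5])[O:1]1`, and what is each molecule on its two sides?

The step drawn here, read from left to right, is a [4+2] cycloaddition of an alpha-oxoketene with a carbonyl compound to a 1,3-dioxin-4-one.

Two bonds have to be made. O4-C10 forms between the acetyl oxygen of the ketene and the carbonyl carbon of the ketone. C9-O1 forms between the central carbon of the ketene unit and the carbonyl oxygen of the ketone. No pair of bonded atoms is parted; what goes is double-bond character. O4-C2 drops to a single bond. C10-O1 drops to a single bond. C6-C9 drops to a single bond. C2-C6 rises to a double bond.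

On the left stand two molecules. In the alpha-oxoketene, C2 is the acetyl carbon and bears a methyl group, C6 bears one hydrogen and links C2 to C9, and O5 is the terminal oxygen of the ketene unit. The other molecule is methoxyacetone, a ketone with a methyl group and a methoxymethyl group on its carbonyl carbon C10.

On the right stands one molecule, with a ring of six atoms: four carbons and two oxygens. C10 is now a stereocentre with four different groups on it, drawn as one enantiomer. C9 is now the carbonyl carbon of an ester, with O5 as its carbonyl oxygen.

For both reaction energies the reactant side's energy is taken off the product side's: a difference between the separate, relaxed molecules of the two sides; everything here is at B3LYP-D3(BJ)/def2-SVP in the gas phase, the geometries and harmonic frequencies too; throughout this class two molecules become one.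

A correction of +5.4 kcal/mol leads from this step's reaction energy of -31.6 kcal/mol in electronic energy to -26.2 kcal/mol with zero-point energy.

The correction is a change in zero-point energy, the energy that every vibration keeps even at absolute zero: one molecule made from two has more vibrations than the two had together.

Over all 22,029 computed steps in which two molecules become one, whatever their class, none larger than 28 non-hydrogen atoms, the corrections centre on a median of +4.5 kcal/mol, with four in five between +3.4 kcal/mol and +5.6 kcal/mol; a step of an unknown class can go by this: add 4.5 kcal/mol to its electronic reaction energy, give or take 1.1 kcal/mol. That margin comes from the classes counted, most of them cycloadditions, and holds less often outside them.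

For the 473 steps counted in this class alone the correction has a median of +5.1 kcal/mol and spans +4.4 kcal/mol to +6.4 kcal/mol in four cases of five; the step told here stands inside that range.

The class's rule gives a further step's reaction energy with zero-point energy as its electronic reaction energy plus 5.1 kcal/mol, give or take 1.3 kcal/mol, that range's farthest reach from its median; both margins are on the correction between the two kinds of energy, neither on the level's own error.

Worked on this step, the rule by the count of molecules gives -27.1 kcal/mol; computed: -26.2 kcal/mol; 0.9 kcal/mol apart, inside the count's margin of 1.1 kcal/mol.

The class's rule, worked likewise: -31.6 kcal/mol plus 5.1 kcal/mol gives -26.5 kcal/mol, 0.3 kcal/mol from the computed -26.2 kcal/mol, inside the class's margin of 1.3 kcal/mol; of the two the class's rule lands nearer.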